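`CC(=O)[CH:7]=[N+:8]=[N-:2].CO/[CH:5]=[CH:9]/C`

An acetyl group sits on C7, the diazo carbon of the left-hand molecule, and a methoxy group sits on C5 of the right-hand molecule, whose other alkene carbon, C9, carries a methyl group: `CC(=O)[CH:7]=[N+:8]=[N-:2].CO/[CH:5]=[CH:9]/C>>CO[C@H:5]1[N:2]=[N:8][C@@H:7](C(C)=O)[C@@H:9]1C`. As drawn, from left to right, this step is a 1,3-dipolar cycloaddition of a diazo compound to an alkene. The diazo ketone `CC(=O)[CH:7]=[N+:8]=[N-:2]` presents the chain of C7, N8 and N2, drawn with a formal positive charge on N8 and a formal negative charge on N2. The alkene `C/[CH:9]=[CH:5]/OC` is an enol ether, drawn as the trans isomer, with its methyl and methoxy groups on opposite sides of C9-C5. The product `CO[C@H:5]1[N:2]=[N:8][C@@H:7](C(C)=O)[C@@H:9]1C` is one molecule, a five-membered ring of C5, N2, N8, C7 and C9 that holds a double bond between the two nitrogens and carries no formal charge. Two bonds are new on the product side: C7-C9 forms between the diazo carbon and the methyl-bearing alkene carbon, and N2-C5 forms between the terminal nitrogen and the methoxy-bearing carbon. No bond breaks as drawn; C7-N8 drops to a single bond, and C9-C5 drops to a single bond. In the product, C5 joins the methoxy oxygen to N2, and C9, with its methyl group, is the ring atom bonded to both C5 and C7. The product is drawn with a defined configuration at each of the three stereocentres C5, C7 and C9. Both reaction energies are differences between the separate, relaxed molecules of the two sides, product side less reactant side; the geometries, the harmonic frequencies and the energies all come from one level, B3LYP-D3(BJ)/def2-SVP in the gas phase; in this class two molecules become one. The electronic reaction energy of this step, -25.1 kcal/mol, becomes -21.1 kcal/mol with zero-point energy: the correction amounts to +4.0 kcal/mol. The correction is a change in zero-point energy, the energy that every vibration keeps even at absolute zero: one molecule made from two has more vibrations than the two had together. Over 22,029 computed steps of every class in which two molecules become one (up to 28 non-hydrogen atoms), the correction has a median of +4.5 kcal/mol, and four in five lie between +3.4 kcal/mol and +5.6 kcal/mol; where no class is known, add 4.5 kcal/mol to the electronic reaction energy and keep a margin of 1.1 kcal/mol. That count is mostly of cycloadditions, though, and a whole class of any kind can lie outside its margin. Narrowed to this class (719 counted steps) the median correction is +4.9 kcal/mol and four in five fall between +4.1 kcal/mol and +5.6 kcal/mol; this step lies under that range. The class's rule gives a further step's reaction energy with zero-point energy as its electronic reaction energy plus 4.9 kcal/mol, give or take 0.8 kcal/mol, that range's farthest reach from its median; it is the correction's spread that the margin measures: how accurate the reaction energy is at this level is another matter. For this step the coarser estimate is -20.6 kcal/mol, the computed value -21.1 kcal/mol: 0.5 kcal/mol away, inside the coarser rule's margin of 1.1 kcal/mol. By the class's rule the estimate is -25.1 kcal/mol plus 4.9 kcal/mol, or -20.2 kcal/mol: a gap of 0.9 kcal/mol to the computed -21.1 kcal/mol, outside that rule's margin of 0.8 kcal/mol; here the coarser rule comes nearer.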